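The question is this: for `CC[CH:1]=[C:2]=O.CC(C)[CH:8]=[C:9]=O>>CC[C@H:1]1[C:2](=O)[C@H:8](C(C)C)[C:9]1=O`, how high is the barrier, how long are the two forming bonds at the transition state, and where on the path does that transition state stand?

The forecaster could see the structures, the bonds that change, the level, the medium and what was asked; it could see no number of the calculation. The structures themselves say a good deal. Both reactants share one skeleton: a terminal carbon that bears one hydrogen and one alkyl group, double-bonded to a central carbon, which is in turn double-bonded to oxygen. The ethyl group stands on C1 and the isopropyl group on C8, while C2 and C9 are the central carbons that carry the oxygens. The drawn product has a four-membered ring. C1-C9 and C2-C8 are the new bonds, so each terminal carbon ends up joined to the central carbon of the other molecule. C1-C2 and C8-C9 each drop to a single bond. In the drawn ring, C1 and C8 stand opposite each other, each with its alkyl group, and the two carbonyl carbons fill the remaining corners.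

As drawn, from left to right, this step is a [2+2] cycloaddition of two ketenes to a cyclobutane-1,3-dione. Partner A is `CC[CH:1]=[C:2]=O`, which bears C1 and C2, and partner B is `CC(C)[CH:8]=[C:9]=O`, which bears C8 and C9.

The forecaster pictured an attack of the terminal carbon of one ketene on the central carbon of the other, with the second bond expected to trail. It reasoned that the isopropyl group would be the stronger electron donor than the ethyl group, making C8 the more nucleophilic carbon. The forecaster judged that C2 of partner A would be the more electrophilic acceptor. The forecaster expected C2-C8 to be the advanced bond and C1-C9 the trailing one. The forecaster reasoned that uniting two molecules would add a large entropic cost to the free energy of activation. The forecaster concluded that a transition state with one bond nearly complete and the other still long would be central.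

The calculation locates a saddle point with a single imaginary frequency of 223i cm-1. The optimised structure has C1-C9 at 1.71 Å at the transition state. The forecast of 2.55 Å for C1-C9 was 0.84 Å too long. For the other new bond the saddle point has C2-C8 at 2.69 Å. The forecast of 1.85 Å for C2-C8 was 0.84 Å too short. The ring itself has C1-C9 at 1.54 Å at the product end of the path and C2-C8 at 1.54 Å. C1-C9 makes up 40% of the stretching of the two forming bonds in the imaginary mode, while C2-C8 makes up 60% of the stretching of the two forming bonds in the imaginary mode.

Lengths alone leave open how much bonding has developed. By bond order is meant the Wiberg bond order in the IAO basis, by charge the IAO charge, at B3LYP-D3(BJ)/def2-SVP. The two forming bonds show a bond order of 0.66 for C1-C9 at the transition state and a bond order of 0.14 for C2-C8. The two former double bonds stand at a bond order of 1.24 for C1-C2 and a bond order of 1.47 for C8-C9. In terms of progress, C1-C9 has made 70% of its change in bond order, while C2-C8 has made 15% of its change in bond order. On average the two forming bonds stand at 43% of their change in bond order, and the step has a synchronicity of 0.35 at the transition state. As for the position of the saddle on the path, the blind forecast that the transition state would be central holds: the saddle point is central. Along the path the bonds change in one stage, and along the path C2-C8 lags behind C1-C9.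

Charge moves between the molecules on the way up. Partner A has given up 0.40 e of charge at the transition state, and partner B has taken up 0.40 e of charge at the transition state. The charge at one end of the new bond runs from -0.36 e on C1 at the reactant end of the path to -0.22 e on C1 at the transition state. At its other end it runs from 0.42 e on C9 at the reactant end of the path to 0.29 e on C9 at the transition state.

Now the energy. What follows is free energy (harmonic, 1 atm) at ωB97M-V/def2-TZVP on geometries from B3LYP-D3(BJ)/def2-SVP in the gas phase wherever nothing else is named, with each barrier counted from the separated molecules. To reach the saddle point each partner must deform, and the electronic distortion energy of partner A at B3LYP-D3(BJ)/def2-SVP in the gas phase, 10.6 kcal/mol, is smaller than that of partner B, 29.1 kcal/mol. Against that distortion stands an electronic interaction energy of -25.8 kcal/mol between the two distorted partners at the transition state at B3LYP-D3(BJ)/def2-SVP in the gas phase. The step as a whole carries a reaction energy in free energy (harmonic, 1 atm) between the separate, relaxed molecules of the two sides at ωB97M-V/def2-TZVP//B3LYP-D3(BJ)/def2-SVP in the gas phase that comes to -13.0 kcal/mol. On the way there the saddle point poses a barrier in electronic energy above the separated molecules at B3LYP-D3(BJ)/def2-SVP in the gas phase that comes to 14.0 kcal/mol. The barrier the question asks for is a barrier in free energy (harmonic, 1 atm) above the separated molecules at ωB97M-V/def2-TZVP//B3LYP-D3(BJ)/def2-SVP in the gas phase that comes to 31.5 kcal/mol. The blind forecast of 30.0 kcal/mol for the barrier in free energy (harmonic, 1 atm) above the separated molecules at ωB97M-V/def2-TZVP//B3LYP-D3(BJ)/def2-SVP in the gas phase was 1.5 kcal/mol too low, which counts as a hit.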